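The question: for the step `COC(=O)C[N+:2](=[CH2:1])[O-:3].C[CH:6]=[CH2:8]>>COC(=O)C[N:2]1[CH2:1][CH2:8][C@H:6](C)[O:3]1`, how far does the barrier differ from one level of theory to another on one set of optimised structures?

Two bonds have to be made: C1-C8 and O3-C6. No bond has to be broken outright, yet the drawing changes two others: C1-N2 drops to a single bond, and C8-C6 drops to a single bond. N2-O3 is drawn single on both sides. Read off the structures, C1 is the methylene end of the dipole and O3 is its other end, with N2 in the middle. N2 carries the positive formal charge, O3 the negative one, and N2 also bears the side chain that ends in the methyl ester. In the alkene, C8 is the methylene end and C6 carries the methyl group. So C1 meets C8, O3 meets C6, and the product is a neutral ring of five atoms, running N2, C1, C8, C6, O3, with the methyl group on C6.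

The step drawn here, read from left to right, is a 1,3-dipolar cycloaddition of a nitrone to an alkene.

At the saddle point the reacting atoms form a ring of five atoms, and the shape is exo, with methyl as the reference group. That saddle point and the minima on both sides were optimised at B3LYP-D3(BJ)/def2-SVP, the geometry's own level; every other level is a single point on those geometries. Here the level is B3LYP-D3(BJ)/def2-SVP in the gas phase, energies are told in electronic energy and a barrier is measured from the separated molecules, save where something else is named.

Two things are open. What does each of the other levels do to the barrier? And what barrier stands at each level?

Three other levels are at hand, taken one functional after another and then one basis set after another. The first has the same basis set. Set against B3LYP-D3(BJ)/def2-SVP, B3LYP/def2-SVP//B3LYP-D3(BJ)/def2-SVP raises the barrier, counted from the separated molecules, by 6.3 kcal/mol; both barriers are in electronic energy in the gas phase. The second has another functional on that basis set. Set against B3LYP-D3(BJ)/def2-SVP, ωB97X-D/def2-SVP//B3LYP-D3(BJ)/def2-SVP raises the barrier, counted from the separated molecules, by 2.7 kcal/mol; both barriers are in electronic energy in the gas phase. The third keeps that functional and takes another basis set. Set against B3LYP-D3(BJ)/def2-SVP, ωB97X-D/def2-TZVP//B3LYP-D3(BJ)/def2-SVP raises the barrier, counted from the separated molecules, by 6.7 kcal/mol; both barriers are in electronic energy in the gas phase.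

Those are differences; the barriers themselves come next, in the same order of levels, starting from the geometry's own. On the geometries optimised at B3LYP-D3(BJ)/def2-SVP, the saddle point's and those of the minima on both sides, the barrier in electronic energy above the separated molecules in the gas phase comes to 5.0 kcal/mol at B3LYP-D3(BJ)/def2-SVP, 11.3 kcal/mol at B3LYP/def2-SVP, 7.7 kcal/mol at ωB97X-D/def2-SVP and 11.7 kcal/mol at ωB97X-D/def2-TZVP.

What of the other end of the path, the product against the reactants? The step has a -35.0 kcal/mol reaction energy between the separate, relaxed molecules of the two sides, in electronic energy at B3LYP-D3(BJ)/def2-SVP in the gas phase. Next comes a -29.6 kcal/mol reaction energy between the separate, relaxed molecules of the two sides, in electronic energy at B3LYP/def2-SVP//B3LYP-D3(BJ)/def2-SVP in the gas phase. The third entry is a -41.6 kcal/mol reaction energy between the separate, relaxed molecules of the two sides, in electronic energy at ωB97X-D/def2-SVP//B3LYP-D3(BJ)/def2-SVP in the gas phase. The last is a -35.6 kcal/mol reaction energy between the separate, relaxed molecules of the two sides, in electronic energy at ωB97X-D/def2-TZVP//B3LYP-D3(BJ)/def2-SVP in the gas phase.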